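A: Begin with what the forecaster could see: the two drawn structures, the bonds that change, and what was being asked. It saw no computed number at all. The reactant is `[CH2:1]=[CH:8][N:2]1NC(C)(C)[C:7]1=[CH2:5]`, a ring of four atoms holding two nitrogens. N2 carries a vinyl group, C8 and C1. The ring carbon C7 carries an exocyclic methylene, C5, with H5 on it.

B: And the product?

A: The product is `[CH:5]#[C:7]C(C)(C)N/[N:2]=[CH:8]/[CH3:1]`, a single open-chain molecule. Between the two pictures N2-C7 breaks, C5-H5 breaks and C1-H5 forms. C7-C5 goes from a drawn double bond to a drawn triple bond, and the double bond of the vinyl group appears instead between C8 and N2. The reacting atoms form a ring of six.

B: How did the forecaster argue from that?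

A: The forecaster reasoned that opening the small ring and making the new double bond to nitrogen should favour the step. It thought the unshared pair on N2 would assist the cleavage. Against this, the forecaster judged that a hydrogen on an alkene carbon would be an unwilling one to give up. It concluded that the barrier should be that of a thermal hydrogen shift of this kind, brought down by the ring opening.

B: And the geometry at the saddle point?

A: The forecaster pictured the hydrogen roughly in the middle of its transfer. It expected C5-H5 to be stretched but not broken, and it expected C1-H5 to be forming and the longer of the two. Overall the forecaster expected a central transition state.

B: Then the calculation. Where does H5 sit?

A: The saddle point shows C1-H5 at 1.32 Å and C5-H5 at 1.52 Å and N2-C7 at 1.82 Å at the transition state. On the two bonds to hydrogen: C5-H5 at the transition state, 1.52 Å, is longer than C1-H5, 1.32 Å.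

B: Lengths are one gauge. What about bond orders?

A: A word on definitions: charges are IAO charges and bond orders are Wiberg bond orders in the IAO basis, at B3LYP-D3(BJ)/def2-SVP on the data set's geometries. The calculation gives C1-H5 with a bond order of 0.55 at the transition state and C5-H5 with a bond order of 0.35. The ring bond appears as N2-C7 with a bond order of 0.52.

B: And as shares of the whole change?

A: On each bond: C1-H5 stands at 58% of its change in bond order, C5-H5 stands at 63% of its change in bond order, and N2-C7 stands at 54% of its change in bond order. On the average: the three forming and breaking bonds have made 58% of their change in bond order on average.

B: Do the other three bonds of the six-membered ring show anything?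

A: The calculation gives C7-C5 with a bond order of 2.32, C8-N2 with a bond order of 1.50 and C1-C8 with a bond order of 1.31.

B: Now the energies. Under what convention?

A: For everything that comes next, the level is B3LYP-D3/TZVP in the gas phase and the energies are given in electronic energy, unless something else is named; a barrier is counted from the reactant as the data set optimised it on its own. The energies are the RGD1 data set's own, at B3LYP-D3/TZVP; the set assigned the saddle point to this reaction with a trained classifier and reports no path followed from it at a DFT level; bond orders and charges are ours, at B3LYP-D3(BJ)/def2-SVP on the data set's geometries.

B: How high is the climb?

A: The calculation gives a barrier of 57.0 kcal/mol in electronic energy at B3LYP-D3/TZVP in the gas phase (above the reactant as the data set optimised it on its own).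

B: And the balance between the two sides?

A: The calculation gives a reaction energy of 4.9 kcal/mol in electronic energy at B3LYP-D3/TZVP in the gas phase (between the molecules of the two sides, each as the data set optimised it on its own). For the back reaction it gives a 52.0 kcal/mol reverse barrier in electronic energy at B3LYP-D3/TZVP in the gas phase (above the product as the data set optimised it on its own).

B: Then the verdicts, item by item. The barrier?

A: On the barrier: the blind forecast of 33.0 kcal/mol for the barrier in electronic energy at B3LYP-D3/TZVP in the gas phase (above the reactant as the data set optimised it on its own) came out 24.0 kcal/mol too low.

B: The forming bond?

A: On C1-H5: the blind forecast of 1.52 Å for C1-H5 at the transition state came out 0.20 Å too long.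

B: The breaking one?

A: On C5-H5: the forecast of 1.33 Å for C5-H5 came out 0.19 Å too short.

B: And the position of the transition state?

A: On the position: the blind forecast that the transition state would be central holds: this is a central transition state.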